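`Fc1ccc([C:8]#[N+:1][O-:6])cc1.C[C:3](C)=[CH2:5]>>C[C:3]1(C)[O:6][N:1]=[C:8](c2ccc(F)cc2)[CH2:5]1`

`Fc1ccc([C:8]#[N+:1][O-:6])cc1.C[C:3](Br)=[CH2:5]>>C[C@:3]1(Br)[O:6][N:1]=[C:8](c2ccc(F)cc2)[CH2:5]1`

The two reactions drawn here belong to one class: read from left to right, each is a 1,3-dipolar cycloaddition of a nitrile oxide to an alkene.

The methyl member and the bromo member start from the same nitrile oxide: a para-fluorophenyl ring on C8, with C8 triple-bonded to N1 and N1 bonded to O6. The drawing puts a plus charge on N1 and a minus charge on O6. The alkene has the same frame in both members: a methylene end, C5, double-bonded to C3, with one methyl group on C3. Two bonds form, C8-C5 and O6-C3, joining the two ends of the nitrile oxide to the two ends of the alkene. The C5-C3 bond drops to a single bond, and the C8-N1 bond is drawn as a double bond in the product. No bond breaks outright as drawn, and no atom is lost. The one change is the other group on C3: a methyl group in the methyl member, a bromine atom in the bromo member. That group sits directly on C3, an atom of the new O6-C3 bond. The products are isoxazolines, five-membered rings of O6, N1, C8, C5 and C3, with the para-fluorophenyl ring on C8. The methyl member's product has two methyl groups on C3. The bromo member's product has a methyl group and a bromine atom there, making C3 a stereocentre, drawn as one hand.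

The two barriers have the same kind of zero: the separated molecules; no lower barrier is named where the two lie within 1.0 kcal/mol; one set of geometries, from the gas phase, serves both media; the numbers compared are electronic energies at B3LYP-D3(BJ)/def2-SVP. For the methyl member the barrier in the gas phase is 8.2 kcal/mol, for the bromo member it is 9.9 kcal/mol; the gap is 1.7 kcal/mol, and the lower barrier is the methyl member's. The barriers in a conductor-like polarizable continuum model of toluene are 9.1 kcal/mol for the methyl member and 10.6 kcal/mol for the bromo member; the methyl member's is the lower by 1.5 kcal/mol. With the change of medium the methyl member's barrier moves by +0.9 kcal/mol and the bromo member's by +0.7 kcal/mol; taken as the bromo member's barrier less the methyl member's, the gap is +1.7 kcal/mol in the gas phase and +1.5 kcal/mol in the conductor-like model of toluene, a move of 0.2 kcal/mol. Taking the counted pairs of the class together, 781 pairs of 884 reactions, the same change of medium moves a barrier by 0.9 kcal/mol in the median and a pair's gap by 0.2 kcal/mol, sizes without sign; eight of ten gaps move by 0.4 kcal/mol or less; of the 445 pairs whose gap is called in the gas phase, the order in the conductor-like model of toluene is the same in 420, the reverse in none and too close to call in 25; this pair is one of those counted. With a further pair of the class in view, take the gap in the gas phase as the estimate of the gap in the conductor-like model of toluene, usually to within 0.4 kcal/mol; a single barrier is another matter: its median move, 0.9 kcal/mol, is at least twice the gap's, 0.2 kcal/mol; the 0.4 kcal/mol comes from the spread of the gaps' moves and says nothing of the error of the continuum model. Worked on this pair: a move of 0.2 kcal/mol, within the allowance of 0.4 kcal/mol; the methyl member has the lower barrier in the gas phase and in the conductor-like model of toluene alike: the order holds.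

How often such an estimate holds was counted on some computed cases of the class; for further cases it may hold less often.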